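Notes to self, starting at the reactant end of the path: two partners, the azide `N#Cc1cccc([N:7]=[N+:1]=[N-:9])c1` and the alkyne `C[C:8]#[C:4]c1ccoc1`, every bond still as drawn there. The product as drawn is `C[c:8]1[n:9][n:1][n:7](-c2cccc(C#N)c2)[c:4]1-c1ccoc1`.

The step drawn here, read from left to right, is a 1,3-dipolar cycloaddition of an azide to an alkyne.

Read the azide atom by atom. N7 carries the benzene ring, and that ring also bears a cyano group. N1 is the middle nitrogen, with the formal plus charge. N9 is the terminal nitrogen, with the formal minus charge. Now the alkyne: C4 and C8 share the triple bond, C8 carries the methyl group and C4 carries the furan ring.

Now the drawn product. N7, N1, N9, C8 and C4 make up a five-membered ring. Going round it, N7 is joined to N1, N1 to N9, N9 to C8, C8 to C4, and C4 back to N7. The substituents stay where they were: the benzene ring on N7, the furan ring on C4, the methyl group on C8. Two bonds form, N7-C4 and N9-C8, and each joins an outer nitrogen of the azide to a carbon of the alkyne. N1 gets no new partner. C4-C8 is a triple bond in the alkyne and a ring bond in the drawn product.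

Two conventions for everything below. The setting, unless another is named: electronic energy, B3LYP-D3(BJ)/def2-SVP, the gas phase, with a barrier measured from the complex of the two partners. Also, the bond orders are of Wiberg's kind, in the IAO basis.

Along the path the bonds change in one stage.

Where on the path does the transition state lie?

The transition state is reached at 26% of the stretch of the path in which the bonds change.

How high is it? The climb comes out as a 23.0 kcal/mol barrier in electronic energy above the complex of the two partners at B3LYP-D3(BJ)/def2-SVP in the gas phase. The same structure gives a 27.3 kcal/mol barrier in electronic energy above the complex of the two partners at ωB97M-V/def2-TZVP//B3LYP-D3(BJ)/def2-SVP in the gas phase.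

How far have the forming bonds come at that structure?

At the transition state the two forming bonds stand, on average, at 22% of their change in bond order; under 40% counts as early and over 60% as late, so it is early; the per cent of the stretch measures something else, the place on the way.

What do the distances N7 to C4 and N9 to C8 look like further on?

At 50% of the stretch of the path in which the bonds change, the electronic energy at B3LYP-D3(BJ)/def2-SVP in the gas phase is 12.7 kcal/mol above the complex of the two partners, with N7-C4 at 2.11 Å (bond order 0.46), N9-C8 at 1.72 Å (0.77).

And where do N7-C4 and N9-C8 stand towards the close of the stretch?

At 97% of that stretch the energy is -38.1 kcal/mol, with N7-C4 at 1.47 Å (bond order 1.11), N9-C8 at 1.38 Å (1.26). At 97% of that stretch the path is not yet at its end: the energy there lies 19.1 kcal/mol above the minimum at the product end of the path. Then comes a reaction energy that comes to -57.2 kcal/mol in electronic energy between the minima at the two ends of the path at B3LYP-D3(BJ)/def2-SVP in the gas phase.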